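`N#Cc1cccc([C:7](/[CH:4]=[CH:2]\[CH:6]=[CH2:8])=[CH2:5])c1>>N#Cc1cccc([C:7]2=[CH:4][CH:2]=[CH:6][CH2:8][CH2:5]2)c1` and `c1ccc(O[C:7](/[CH:4]=[CH:2]\[CH:6]=[CH2:8])=[CH2:5])cc1>>c1ccc(O[C:7]2=[CH:4][CH:2]=[CH:6][CH2:8][CH2:5]2)cc1`. One class holds both reactions shown: taken from left to right as drawn, either one is a 6 pi electrocyclic ring closure.

Both reactions involve the same six carbon atoms, joined in the order C5, C7, C4, C2, C6, C8, and the same bond changes. The left-hand side of each is an open chain with three double bonds, and its two methylene ends, C5 and C8, are unconnected. The right-hand side has a new ring in place of the chain. That ring has six members and two double bonds. The new bond is C8-C5, and it closes the ring. C7-C5, C2-C4 and C8-C6 each drop to a single bond, while C4-C7 and C6-C2 each rise to a double bond. The one group that is changed stands on C7, an atom whose bonds change, on both sides. In the 3-cyanophenyl member it is a benzene ring with a cyano group at its meta position, bonded to C7 through a ring carbon. In the phenoxy member it is a phenyl ring on an oxygen atom, and that oxygen is bonded to C7. On the left-hand side C7 is the second atom of the chain; on the right-hand side it is a ring atom. C5, one end of the new bond, is directly bonded to C7 on both sides.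

Right-hand side less left-hand side, taken between the reactant and the product, each at its lowest located minimum: that is either member's reaction energy; the reaction energies compared come from the single level B3LYP-D3(BJ)/def2-SVP, for the gas phase; reaction energies are ranked with their signs, the more negative being the lower, and not ranked at 1.0 kcal/mol or less apart; the same structures, optimised at B3LYP-D3(BJ)/def2-SVP, are used for both kinds of energy, and the harmonic frequencies come from that level; free energy is meant at 298.15 K, with each molecule as an ideal gas at 1 atm. For the reaction energy in electronic energy the calculation returns -21.8 kcal/mol for the 3-cyanophenyl member and -19.0 kcal/mol for the phenoxy member, so that the 3-cyanophenyl member lies 2.8 kcal/mol lower. The reaction energies in free energy are -18.3 kcal/mol (the 3-cyanophenyl member) and -15.7 kcal/mol (the phenoxy member), so that the 3-cyanophenyl member lies 2.6 kcal/mol lower. Subtracting the 3-cyanophenyl member's reaction energy from the phenoxy member's gives the energy of a formal exchange: the phenoxy member's reaction forwards, the 3-cyanophenyl member's backwards. Between electronic energy and free energy the shifts in reaction energy are +3.5 kcal/mol for the 3-cyanophenyl member, +3.3 kcal/mol for the phenoxy member; the difference was +2.8 kcal/mol and becomes +2.6 kcal/mol: a change of 0.2 kcal/mol. The count for this class covers 146 pairs built from 97 reactions: by size, reaction energies shift by 3.2 kcal/mol in the median and differences change by 0.2 kcal/mol; eight in ten differences change by no more than 0.7 kcal/mol; 101 pairs can be ranked in electronic energy, and in free energy the ranking is unchanged in 84, reversed in none and lost, as too close, in 17; this pair was itself counted for the class. If a pair is a new one of this class, take the difference in free energy to be its value in electronic energy: within 0.7 kcal/mol of that value eight times out of ten; of the 101 ranked pairs the ranking survives in 84; single reaction energies are shifted at least twice as much, 3.2 kcal/mol against 0.2 kcal/mol in the median; what is measured is the change of the kind of energy, not the error of the harmonic treatment. This pair's own difference changes by 0.2 kcal/mol between the two settings, within the rule's 0.7 kcal/mol; the ranking is the same both times: the 3-cyanophenyl member lies lower in electronic energy and in free energy.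

How often such an estimate holds was counted on some computed cases of the class; for further cases it may hold less often.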